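Problem: for the reaction `C[C:5](C)=[CH2:1].C[C:4]1([OH:9])O[O:8]1>>C[C:5](C)([O:8]O[C:4](C)=[O:9])[CH3:1]`, how high is the barrier, and which of the two new bonds, C1-H9 or C5-O8, is further along at the transition state? The convention for the answer stands next. Bond orders (Wiberg, IAO basis) and IAO charges are ours, at B3LYP-D3(BJ)/def2-SVP on the geometries of the RGD1 data set. The saddle point and the energies are that set's own: electronic energies at B3LYP-D3/TZVP in the gas phase, each side as the set optimised it, each molecule on its own. The set assigned the saddle point to this reaction with a trained classifier, and it reports no path followed from it at a DFT level.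

Solution. Read the structures side by side. The alkene `C[C:5](C)=[CH2:1]` has a double bond between C5 and C1. The partner `C[C:4]1([OH:9])O[O:8]1` is a three-membered ring of C4 and two oxygen atoms, and C4 also bears a hydroxyl group, O9 with H9. In the product `C[C:5](C)([O:8]O[C:4](C)=[O:9])[CH3:1]`, the former H9 sits on C1 and O8 on C5. Two bonds form, C1-H9 and C5-O8. Two bonds break, O9-H9 and C4-O8. C4-O9 rises to a double bond, and C5-C1 drops to a single bond. The reacting atoms C1, H9, O9, C4, O8 and C5 close a ring of six atoms at the transition state.

How far has each new bond come in that ring? On the bond orders, the bond order of C1-H9 at the transition state, 0.56, is larger than that of C5-O8, 0.20. As shares of the change, C1-H9 stands at 59% of its change in bond order at the transition state, and C5-O8 stands at 22% of its change in bond order. The corresponding distances are C1-H9 at 1.24 Å and C5-O8 at 2.29 Å. Where does the saddle point stand overall? By the computed bond orders, the saddle point is central.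

How high is the climb? The calculation finds a 21.4 kcal/mol barrier above the separate reactants. What does the product side give? The step has a reaction energy of -43.9 kcal/mol. The way back faces a 65.3 kcal/mol reverse barrier above the product.

The answer: a barrier of 21.4 kcal/mol above the separate reactants at B3LYP-D3/TZVP; C1-H9 further along than C5-O8 at the transition state. A second calculation, at the more reliable ωB97M-V/def2-TZVP//B3LYP-D3(BJ)/def2-SVP and with each molecule at its lowest located minimum, gives this step a forward barrier of 32.1 kcal/mol.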